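The diene `[CH2:3]=[CH:5][C:2](=[CH2:4])C` carries a methyl group on C2, an inner carbon of its four-carbon chain, and ends in the two methylene carbons C3 and C4. The aldehyde `[O:8]=[CH:9]c1cccs1` has its carbonyl carbon C9 attached directly to a thiophene ring, next to the sulfur. In the step C4-C9 forms and C3-O8 forms, C2-C5 rises to a double bond, and C4-C2, C5-C3 and C9-O8 each drop to a single bond. The product `CC1=CCO[C@H](c2cccs2)C1` is a six-membered ring with one oxygen atom. At the saddle point the reacting atoms form a ring of six, in the exo arrangement.

From the structures alone, the forecaster reasoned that a carbonyl group lacking strong activation would be a poor partner for an alkyl diene. It reasoned that the carbon-oxygen pi bond would be costly to give up and that the orbital match would be weak. The barrier was therefore expected to lie above that of an all-carbon cycloaddition with an activated alkene. For the reaction energy, the forecaster argued that exchanging two pi bonds for two sigma bonds should release energy. It expected the release to be smaller than in the all-carbon case, because the carbonyl pi bond would be lost along with the conjugation of the aryl aldehyde.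

A convention is needed here: what follows is electronic energy at ωB97M-V/def2-TZVP on geometries from B3LYP-D3(BJ)/def2-SVP in the gas phase wherever nothing else is named, with each barrier counted from the separated molecules. For the climb to the saddle point the calculation gives a barrier of 28.4 kcal/mol in electronic energy above the separated molecules at ωB97M-V/def2-TZVP//B3LYP-D3(BJ)/def2-SVP in the gas phase. The blind forecast of 26.0 kcal/mol for the barrier in electronic energy above the separated molecules at ωB97M-V/def2-TZVP//B3LYP-D3(BJ)/def2-SVP in the gas phase was 2.4 kcal/mol too low. On the energy of the ring closure as a whole, the blind forecast of -15.0 kcal/mol for the reaction energy in electronic energy between the separate, relaxed molecules of the two sides at ωB97M-V/def2-TZVP//B3LYP-D3(BJ)/def2-SVP in the gas phase was 8.0 kcal/mol too high.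

The same saddle point carries other numbers once the kind of energy changes. With the vibrational ground state included, going from electronic energy to electronic energy with zero-point energy at B3LYP-D3(BJ)/def2-SVP in the gas phase raises the barrier, counted from the separated molecules, by 1.4 kcal/mol. At the next stage, going from electronic energy to enthalpy at B3LYP-D3(BJ)/def2-SVP in the gas phase moves the barrier, counted from the separated molecules, by 0.7 kcal/mol, which counts as about the same. The free energy of activation is the difference in free energy between the saddle point and its reference state, thermal and entropic terms included. For this quantity the result is a barrier of 42.2 kcal/mol in free energy (harmonic, 1 atm) above the separated molecules at ωB97M-V/def2-TZVP//B3LYP-D3(BJ)/def2-SVP in the gas phase. Treating the low modes differently leads to a barrier of 43.3 kcal/mol in free energy (low modes after Grimme, 1 atm) above the separated molecules at ωB97M-V/def2-TZVP//B3LYP-D3(BJ)/def2-SVP in the gas phase. Changing the standard state of the harmonic value yields a barrier of 40.3 kcal/mol in free energy (harmonic, 1 M) above the separated molecules at ωB97M-V/def2-TZVP//B3LYP-D3(BJ)/def2-SVP in the gas phase.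

The level of theory is varied next, on unchanged geometries: the barrier in electronic energy above the separated molecules in the gas phase, always with the saddle point and the minima on both sides as optimised at B3LYP-D3(BJ)/def2-SVP, comes to 22.8 kcal/mol at B3LYP-D3(BJ)/def2-SVP, 30.8 kcal/mol at B3LYP/6-31G(d), 22.6 kcal/mol at B3LYP-D3(BJ)/6-31G(d) and 28.4 kcal/mol at ωB97M-V/def2-TZVP. Against the geometry's own level, in electronic energy in the gas phase, the change from B3LYP-D3(BJ)/def2-SVP to B3LYP/6-31G(d)//B3LYP-D3(BJ)/def2-SVP raises the barrier, counted from the separated molecules, by 8.0 kcal/mol. For the other small-basis level, in electronic energy in the gas phase, the change from B3LYP-D3(BJ)/def2-SVP to B3LYP-D3(BJ)/6-31G(d)//B3LYP-D3(BJ)/def2-SVP moves the barrier, counted from the separated molecules, by 0.2 kcal/mol, which counts as about the same. The continuum solvents come at the end: going from the gas phase to the SMD (solvation model based on density) continuum model of toluene at B3LYP-D3(BJ)/def2-SVP, in electronic energy, moves the barrier, counted from the separated molecules, by 0.6 kcal/mol, which counts as about the same. For the second solvent, going from the gas phase to the SMD (solvation model based on density) continuum model of acetonitrile at B3LYP-D3(BJ)/def2-SVP, in electronic energy, moves the barrier, counted from the separated molecules, by 0.8 kcal/mol, which counts as about the same.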